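Shown `c12c(ccc(c2)Cl)c(NCCn2c3c(nc2)c(N2CCCCCC2)n[c:2](n3)[Cl:4])ccn1.c1c[c:9](ccc1)[O-:6]>>n1c(N2CCCCCC2)c2ncn(c2n[c:2]1[O:6][c:9]1ccccc1)CCNc1ccnc2cc(Cl)ccc12.[Cl-:4]`, the forecaster thought that the two ring nitrogens beside C2 would make that carbon electrophilic and would carry the negative charge arriving in the ring. The drawing shows an attack of an anion at an aromatic carbon that carries a halogen. Let us read the drawing slowly. In the reactants C2 bears Cl4, and O6 is bonded to C9 of the phenoxide. In the products C2 bears O6, and chloride is a separate ion. So C2-O6 forms and C2-Cl4 breaks.

Back to the forecaster's reasoning. The forecaster reasoned that the seven-membered amino ring on a carbon meta to C2 would donate into the same ring and would reduce that electrophilicity. The forecaster judged phenoxide a delocalised, fairly weak nucleophile and chloride a good leaving group. The forecaster expected one transition state and no stable addition intermediate. In the gas phase the forecaster expected the anion to hold strongly to the polar substrate. The forecaster reasoned that much of this binding would be lost as the charge on oxygen moved into the ring and onto the departing chlorine. So the barrier should reflect that loss, and the amino group should raise it further.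

For the transition state, the forecaster pictured a carbon-oxygen bond partly formed, beyond a normal aryl ether length and substantially developed. The forecaster reasoned that a poor nucleophile and a good leaving group would give this shape. The forecaster pictured C2-Cl4 stretched as chloride began to leave, and it expected the ring to carry much of the charge.

Now we turn to the calculation. Energies and structures rest on a neural network potential named OrbMol v2. For the energies, numbers mean gas-phase electronic energy, counted from the complex of the two partners. How high is the climb? The computation finds a 14.5 kcal/mol barrier. The blind forecast of 20.0 kcal/mol for the barrier came out 5.5 kcal/mol too high. The step as a whole comes with a -30.8 kcal/mol reaction energy, between the two end minima, the products lying together as one complex. One arrangement and conformer of the partners was followed, and a lower one may exist.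

Next we go to the bonds at C2. GFN2-xTB supplied the Wiberg bond orders and the charges. For the new bond we write down C2-O6 at 1.36 Å at the path's end and C2-O6 at 1.74 Å at the saddle. The forecast of 1.85 Å for C2-O6 proved 0.11 Å too long. The same structure carries a C2-O6 bond order of 0.53, and beside it we note a C9-O6 bond order of 1.16. Looking at the two partners, the phenoxide has given up electron density at the saddle point, and the substrate has taken up electron density at the transition state.

That leaves the chlorine. Its bond to carbon shows a C2-Cl4 bond order of 0.88 in the transition structure. On the board we now put C2-Cl4 at 1.75 Å at the start of the path and C2-Cl4 at 1.80 Å at the saddle. The forecast of 2.08 Å for C2-Cl4 was 0.28 Å too long. The potential mimics ωB97M-V/def2-TZVPD. A correction fitted to DFT on related steps lowered the energy of the saddle point by three tenths of a kcal/mol.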